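The methyl member: `C/[CH:6]=[N+:9](/C)[O-:5].CS(=O)(=O)[C:4]#[N:3]>>CS(=O)(=O)[C:4]1=[N:3][C@@H:6](C)[N:9](C)[O:5]1`

The vinyl member: `C=C/[CH:6]=[N+:9](/C)[O-:5].CS(=O)(=O)[C:4]#[N:3]>>C=C[C@H:6]1[N:9](C)[O:5][C:4](S(C)(=O)=O)=[N:3]1`

The pair shown is made of two reactions of a single class: from left to right as drawn, a 1,3-dipolar cycloaddition of a nitrone to a cyano group each time.

Both members start from the same cyano compound, in which C4 is triple-bonded to N3 and also carries a methylsulfonyl group. Both also use a nitrone in which C6 is double-bonded to N9, and N9 holds a methyl group and O5, with a formal plus charge on N9 and a formal minus charge on O5. These two molecules make up the left-hand side of each reaction. The right-hand side is one molecule with a five-membered ring, running O5, C4, N3, C6, N9. Two bonds are new there: C6-N3 forms and O5-C4 forms. No bond is drawn as broken. C6-N9 drops to a single bond, N3-C4 is drawn double where it was triple, and the formal charges on N9 and O5 are gone. The one changed group is on C6: the methyl member has a methyl group there, the vinyl member a vinyl group. That group stands on an atom whose bonds change: on the left-hand side C6 is a carbon of the double bond to N9, and on the right-hand side it is a ring carbon bonded to N3 and N9.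

Which member has the lower, that is the more negative, reaction energy is said only for differences above 1.0 kcal/mol; what is compared throughout is the electronic reaction energy at B3LYP-D3(BJ)/def2-SVP; in the solvent model no structure is relaxed again: reactants and products stand as optimised in the gas phase; either member's reaction energy is a difference between the separate, relaxed molecules of the two sides: right-hand side less left-hand side.

Taken in the gas phase, the reaction energy is -33.5 kcal/mol in the methyl member's case and -26.8 kcal/mol in the vinyl member's, so that the methyl member lies 6.7 kcal/mol lower.

In a conductor-like polarizable continuum model of toluene the reaction energy of the methyl member is -30.8 kcal/mol and that of the vinyl member -24.0 kcal/mol; the two differ by 6.8 kcal/mol, with the methyl member the lower.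

On paper, the vinyl member's reaction forwards and the methyl member's backwards add up to an exchange, whose energy is the vinyl member's reaction energy less the methyl member's.

On going from the gas phase to the conductor-like model of toluene the reaction energy of the methyl member shifts by +2.7 kcal/mol, the one of the vinyl member by +2.8 kcal/mol: the difference goes from +6.7 kcal/mol to +6.8 kcal/mol, a change of 0.1 kcal/mol.

From 43 reactions of this class 48 pairs were formed and counted: a pair's difference changes by a median of 0.4 kcal/mol, against 2.7 kcal/mol for a reaction energy alone, both as sizes; in eight pairs out of ten the change is 1.5 kcal/mol or less; of 27 pairs with a lower member in the gas phase, that member is still the lower in the conductor-like model of toluene in 25, the other one in none, and the call is too close in 2; this pair is part of that count.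

For a pair of the class that was not counted, the difference in the gas phase serves as the estimate in the conductor-like model of toluene, to within 1.5 kcal/mol eight times out of ten; of the 27 ranked pairs the ranking survives in 25; one reaction energy alone shifts by 2.7 kcal/mol in the median, at least double the 0.4 kcal/mol of a difference; the 1.5 kcal/mol reflects how the differences scatter, not how accurate the continuum model is.

In this pair the difference changes by 0.1 kcal/mol, within the rule's 1.5 kcal/mol; the methyl member stays the lower member, in the gas phase and in the conductor-like model of toluene.

How often such an estimate holds was counted on some computed cases of the class; for further cases it may hold less often.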